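Which way of folding the six-atom ring, chair or boat, gives the lower barrier in the rearrangement of `C=COCC(=C)c1cccc(F)c1`, and how do the two transition states differ?

In `Fc1cccc([C:5]([CH2:7][O:4][CH:3]=[CH2:2])=[CH2:1])c1` the meta-fluorophenyl group sits on C5, the middle carbon of an allyl unit whose two ends are the methylene carbons C1 and C7. C7 carries O4, and O4 carries the vinyl unit C3 and C2. The two ends of the chain, C1 and C2, carry only hydrogen. The reaction is `Fc1cccc([C:5]([CH2:7][O:4][CH:3]=[CH2:2])=[CH2:1])c1>>Fc1cccc([C:5](=[CH2:7])[CH2:1][CH2:2][CH:3]=[O:4])c1`. The bond C2-C1 forms and O4-C7 breaks. C3-O4 rises to a double bond, and C7-C5 rises to a double bond. C2-C3 drops to a single bond, and C5-C1 drops to a single bond. Both rival paths make and break exactly these bonds, and the product `C=C(CCC=O)c1cccc(F)c1` is common to them. The reacting atoms form a ring of six atoms at the transition state in each, and the paths differ in how that ring is folded: one is the chair, the other the boat.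

The forecaster reasoned that the aryl group on C5 would stand on neither terminus of the partial bonds and would do little to the preference. It thought that the remote fluorine would act on both paths almost equally. The forecaster argued that the intrinsic electronic difference between the two folds should then decide the matter. It pictured the chair as keeping the developing orbitals of the two ends aligned, and it reasoned that the boat would suffer an unfavourable interaction across the ring. The forecaster expected that the chair would have the lower barrier, and that the boat would lie above it by a clear gap.

What follows is electronic energy at ωB97M-V/def2-TZVP on geometries from B3LYP-D3(BJ)/def2-SVP in the gas phase wherever nothing else is named, with each barrier counted from the reactant at its lowest located minimum. On the ranking of the two barriers, the blind forecast that the chair path would have the lower barrier holds: the barrier in electronic energy above the reactant at its lowest located minimum at ωB97M-V/def2-TZVP//B3LYP-D3(BJ)/def2-SVP in the gas phase on the chair path, 30.6 kcal/mol, is lower than that on the boat path, 34.6 kcal/mol. The blind forecast of 5.0 kcal/mol for the gap by which the chair path would lie below the other, both barriers taken in electronic energy above the reactant at its lowest located minimum at ωB97M-V/def2-TZVP//B3LYP-D3(BJ)/def2-SVP in the gas phase, came out 1.0 kcal/mol too large, which counts as a hit.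

Now the two saddle points, one path at a time. By bond order is meant the Wiberg bond order in the IAO basis, by charge the IAO charge, at B3LYP-D3(BJ)/def2-SVP. The boat transition state has lengths of 2.37 Å for C2-C1 and 1.94 Å for O4-C7 at the boat transition state. At the boat transition state, O4-C7 is further along than C2-C1. The optimised chair transition state has lengths of 2.32 Å for C2-C1 and 1.90 Å for O4-C7 at the chair transition state.

Between the two barriers, the barrier in electronic energy above the reactant at its lowest located minimum at ωB97M-V/def2-TZVP//B3LYP-D3(BJ)/def2-SVP in the gas phase of the boat path lies 4.0 kcal/mol above that of the chair path. In the calculation, the chair path is favoured over the boat path, of the paths computed.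

Set side by side, C2-C1 at the chair transition state, 2.32 Å, is shorter than that bond at the boat transition state, 2.37 Å, and O4-C7 at the boat transition state, 1.94 Å, is longer than that bond at the chair transition state, 1.90 Å. As for the place of each saddle point on its path, the transition state is central in both paths. Turning to the charges, the boat structure has C2 with a charge of -0.33 e at the boat transition state, and the chair structure has C2 with a charge of -0.31 e at the chair transition state. Elsewhere in the ring, the two paths are about the same in the charge on O4, the charge on C7 and the charge on C1, all at the transition state. Both paths end at the same product, and the reaction energy in electronic energy between the separate, relaxed molecules of the two sides at ωB97M-V/def2-TZVP//B3LYP-D3(BJ)/def2-SVP in the gas phase on the chair path, -18.6 kcal/mol, and that on the boat path, -18.7 kcal/mol, are about the same. For a second reading of the two barriers, the barrier in electronic energy above the reactant at its lowest located minimum at B3LYP-D3(BJ)/def2-SVP in the gas phase on the chair path, 26.1 kcal/mol, is lower than that on the boat path, 29.3 kcal/mol.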